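Study notes, starting with what sits at the reacting atoms in `[H]/N=[CH:3]\[O:6]O[C:8](C)=[O:7]>>[H]/N=[CH:3]\[O:7][C:8]1(C)O[O:6]1`: C3 carries one hydrogen, a double bond to an imine nitrogen that bears its own hydrogen, and a single bond to O6, while C8 carries a methyl group, a double bond to O7 and a single bond to the second peroxide oxygen. The steps of one class all share one pattern of changing bonds between the same elements; in this step two carbon-oxygen bonds form, a carbon-oxygen bond breaks and a carbon-oxygen double bond becomes a single bond; the members are steps that start from one molecule, taken from two public data sets and computed anew. Membership goes by the changing bonds and by which of them share an atom, not by what else the molecule bears; the largest member has 10 non-hydrogen atoms.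

The reactant is an open chain with no formal charges: the imine carbon C3, then the two peroxide oxygens joined by a single bond, then an acetyl group made up of C8, O7 and the methyl group. O6 is the peroxide oxygen on C3. In the step, C8-O6 forms and C3-O7 forms, while C3-O6 breaks and C8-O7 drops to a single bond. At the saddle point the reacting atoms form a ring of four atoms: C3, O6, C8 and O7. New in the product is a three-membered ring of C8, O6 and the second peroxide oxygen. C8 now bears the methyl group, O7 and both ring oxygens, and C3 bears O7 in place of O6.

Counted from the minimum at the reactant end of the path: electronic energies, gas phase, geometries from B3LYP-D3(BJ)/def2-SVP throughout. From B3LYP/def2-SVP to B3LYP-D3(BJ)/def2-SVP this step's barrier goes from 68.1 kcal/mol to 67.5 kcal/mol: by -0.6 kcal/mol. Eight of ten of the 72 steps of its class computed alike show a move between -0.8 kcal/mol and +0.4 kcal/mol, with a median of -0.2 kcal/mol: this step lies inside that span. The class's median move is small, -0.2 kcal/mol, so it is the allowance that counts; the barrier at B3LYP-D3(BJ)/def2-SVP of a next step computed alike is estimated by its barrier at B3LYP/def2-SVP with the class's median added, give or take 0.6 kcal/mol: in the class itself that held for eight of ten or more of the steps. Taken as it is, this step's barrier at B3LYP/def2-SVP misses the one at B3LYP-D3(BJ)/def2-SVP by 0.6 kcal/mol; with the median added the sum reads 67.9 kcal/mol and misses by 0.4 kcal/mol: within the allowance. This step is itself among the 72 steps counted.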